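Which way does the new double bond come out when this allyl cyanate rearranges, and what separates the two transition states? Let us draw it out. We start from `COc1ccc([C@H:5]([CH:2]=[CH2:1])[O:7][C:8]#[N:6])cc1`. C5 carries the methoxyphenyl ring, the vinyl group made of C2 and C1, and the cyanate oxygen O7, which is joined to C8 and through it to N6. We write the whole change as `COc1ccc([C@H:5]([CH:2]=[CH2:1])[O:7][C:8]#[N:6])cc1>>COc1ccc(/[CH:5]=[CH:2]/[CH2:1][N:6]=[C:8]=[O:7])cc1`.

Let us go through the bonds. N6-C1 forms. O7-C5 breaks. C5-C2 rises to a double bond, and C2-C1 drops to a single bond. In the cyanate unit, C8-O7 rises to a double bond, N6-C8 drops from a triple to a double bond, and what we end with is an isocyanate group on the methylene carbon. The reacting atoms C1, C2, C5, O7, C8 and N6 form a ring of six atoms at the transition state.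

Now the fork. The bonds are the same on both paths. What differs is the geometry of the alkene between C5 and C2. One path gives `COc1ccc(/C=C/CN=C=O)cc1`, and we call it the E-alkene path. The other gives `COc1ccc(/C=C\CN=C=O)cc1`, the Z-alkene path, which we write as `COc1ccc([C@@H:5]([CH:2]=[CH2:1])[O:7][C:8]#[N:6])cc1>>COc1ccc(/[CH:5]=[CH:2]\[CH2:1][N:6]=[C:8]=[O:7])cc1`. The cyanate drawn here is the mirror image of the one we started from, but either enantiomer can take either path.

We have three questions on the board. How far have the two bonds come at each saddle point? How high is each barrier? And which geometric feature goes along with the barrier?

We take the E-alkene path to begin with. Its optimised saddle point shows N6-C1 at 2.76 Å and O7-C5 at 2.00 Å at the E-alkene transition state. Before we speak of progress we fix our terms: by bond order is meant the Wiberg bond order in the IAO basis, at B3LYP-D3(BJ)/def2-SVP. On that measure, at the E-alkene transition state, N6-C1 is less advanced than O7-C5.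

Now the Z-alkene path. Here the saddle point has N6-C1 at 2.65 Å and O7-C5 at 2.07 Å at the Z-alkene transition state. As for the two bonds, at the Z-alkene transition state, N6-C1 is less advanced than O7-C5. On where the saddle points lie along the way, the transition state is early in both paths. We also note that the two paths are about the same in the mean share of their change in bond order that the two forming and breaking bonds have made and the synchronicity, all at the transition state.

Now we need energies, and one convention for them: what follows is electronic energy at ωB97M-V/def2-TZVP on geometries from B3LYP-D3(BJ)/def2-SVP in the gas phase wherever nothing else is named, with each barrier counted from the reactant at its lowest located minimum. The calculation finds that from the Z-alkene path to the E-alkene path the barrier in electronic energy above the reactant at its lowest located minimum at ωB97M-V/def2-TZVP//B3LYP-D3(BJ)/def2-SVP in the gas phase goes down by 3.8 kcal/mol, from 18.1 kcal/mol to 14.3 kcal/mol. On these barriers, the E-alkene path is favoured over the Z-alkene path, of the paths computed.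

What about the geometry's own level? There, the barrier in electronic energy above the reactant at its lowest located minimum at B3LYP-D3(BJ)/def2-SVP in the gas phase on the E-alkene path, 8.9 kcal/mol, is lower than that on the Z-alkene path, 11.8 kcal/mol.

And the product side? For the two isocyanates, the reaction energy in electronic energy between the separate, relaxed molecules of the two sides at ωB97M-V/def2-TZVP//B3LYP-D3(BJ)/def2-SVP in the gas phase on the Z-alkene path, -25.8 kcal/mol, is higher than that on the E-alkene path, -27.3 kcal/mol.

That leaves what sets the two saddle points apart, one bond at a time. For the bond to nitrogen, N6-C1 at the Z-alkene transition state, 2.65 Å, is shorter than that bond at the E-alkene transition state, 2.76 Å. For the bond to oxygen, O7-C5 at the Z-alkene transition state, 2.07 Å, is longer than that bond at the E-alkene transition state, 2.00 Å.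

Does the N6-C1 distance at the transition state go along with the barrier in this pair? In this pair the lower barrier in electronic energy above the reactant at its lowest located minimum at ωB97M-V/def2-TZVP//B3LYP-D3(BJ)/def2-SVP in the gas phase goes with the longer N6-C1 distance at the transition state.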